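The first reactant, `[CH2-:4]/[N+:3](C)=[CH:5]/C`, carries a formal positive charge on N3 and a formal negative charge on the methylene carbon C4. N3 bears a methyl group and is drawn with a double bond to C5, which in turn holds one hydrogen and a methyl group. The second reactant, `C[C:6]#[C:2]Br`, is an alkyne whose triple bond joins C6 and C2. C6 bears a methyl group and C2 bears the bromine atom. The product, `C[C:6]1=[C:2](Br)[C@H:5](C)[N:3](C)[CH2:4]1`, is a ring of five atoms in which N3 lies between C4 and C5, and in which C6 and C2 are joined by a double bond. The labelled reaction is `C/[N+:3]([CH2-:4])=[CH:5]\C.C[C:6]#[C:2]Br>>C[N:3]1[CH2:4][C:6](C)=[C:2](Br)[C@@H:5]1C`.

Reading the two sides against each other gives the list of changes. C5-C2 forms, which places the carbon with the bromine next to the carbon with the hydrogen and the methyl group. C4-C6 forms, which joins the methylene carbon to the alkyne carbon with the methyl group. C5-N3 drops to a single bond. The triple bond C2-C6 is drawn as a double bond in the product. The reacting atoms form a ring of five atoms at the transition state.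

Three questions remain open after this reading. Where on the path does the transition state lie? How high is the barrier? Do the two new carbon-carbon bonds close one after the other or as a pair?

Two conventions are needed to follow the path: by bond order is meant the Wiberg bond order in the IAO basis, and the level is B3LYP-D3(BJ)/def2-SVP in the gas phase and the energies are given in electronic energy, unless something else is named; a barrier is counted from the complex of the two partners.

The thing to look at near the reactant end is the pair of distances between the ends of the three-atom unit C4, N3, C5 and the two alkyne carbons. In the calculation, the transition state comes at 15% of the stretch of the path in which the bonds change. The climb to this saddle point comes out as a barrier of 1.6 kcal/mol in electronic energy above the complex of the two partners at B3LYP-D3(BJ)/def2-SVP in the gas phase. A single-point energy on the same geometry yields a barrier of 2.5 kcal/mol in electronic energy above the complex of the two partners at ωB97M-V/def2-TZVP//B3LYP-D3(BJ)/def2-SVP in the gas phase.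

Beyond the saddle point the same two distances are the quantities to watch, each with its bond order. On the computed path, 24% into the stretch of the path in which the bonds change, the electronic energy at B3LYP-D3(BJ)/def2-SVP in the gas phase stands at 1.3 kcal/mol above the complex of the two partners; C5-C2 is 2.60 Å long (bond order 0.17), C4-C6 is 2.64 Å long (0.16).

What remains is the product end, where the ring atoms stand close to their final places and the energy is again counted from the complex. There, 98% into that stretch the energy stands at -68.2 kcal/mol; C5-C2 is 1.64 Å long (bond order 0.93), C4-C6 is 1.62 Å long (0.92).

The last open question concerns the sequence of the two ring-closing bonds, one at the carbon with the bromine and one at the carbon with the methyl group. The bond orders followed point by point give the answer: along the path C5-C2 and C4-C6 change together.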